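`C#[C:8][CH:9]([OH:7])[NH:1][C:4](C)=[O:5]`

What sits at the reacting atoms? C9 bears a hydroxyl group through O7, an ethynyl group through C8, one hydrogen and the nitrogen N1. Across N1 stands the carbonyl carbon C4, which bears the oxygen O5 and a methyl group, so the reactant is an acetamide with a substituted carbon C9 on its nitrogen. The reaction as drawn is `C#[C:8][CH:9]([OH:7])[NH:1][C:4](C)=[O:5]>>C#[C:8][C:4](C)([OH:5])[NH:1][CH:9]=[O:7]`.

A class here gathers steps in which the same bonds change; in this step a carbon-carbon bond forms, a hydrogen-oxygen bond forms, a carbon-carbon bond breaks, a hydrogen-oxygen bond breaks, a carbon-oxygen single bond becomes a double bond and a carbon-oxygen double bond becomes a single bond; its fellow members are steps that start from one molecule, from two public data sets, recomputed here. For the class it counts which bonds change and which of them share an atom, nothing else in the molecule; no member has more than 10 non-hydrogen atoms.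

What changes at C9? C9-C8 breaks, and the ethynyl group is lost from this carbon with C8 as its attached end. O7-H7 breaks, and C9-O7 rises to a double bond.

What changes at C4? C4-C8 forms, and the ethynyl group now stands here. C4-O5 drops to a single bond, and O5-H7 forms, with the hydrogen H7 that O7 carried now on O5.

What is new in the product? It is an isomer of the reactant: a formamide whose nitrogen N1 stands on C4, a carbon that now bears ethynyl, hydroxyl and methyl groups.

Electronic energies in the gas phase, barriers from the minimum at the reactant end of the path; both levels on geometries from B3LYP-D3(BJ)/def2-SVP.

The barrier of this step: 65.9 kcal/mol at B3LYP-D3(BJ)/def2-SVP; 67.4 kcal/mol at ωB97M-V/def2-TZVP; the move, +1.5 kcal/mol. That move has a median of +4.3 kcal/mol in its class (178 steps computed alike) and runs from +1.9 kcal/mol to +7.0 kcal/mol in eight of ten: this step lies under the lower end of that span. The barrier at ωB97M-V/def2-TZVP of a next step computed alike is estimated by its barrier at B3LYP-D3(BJ)/def2-SVP with the class's median added, give or take 2.7 kcal/mol: in the class itself that held for eight of ten or more of the steps. With nothing added this step's barriers at B3LYP-D3(BJ)/def2-SVP and at ωB97M-V/def2-TZVP lie 1.5 kcal/mol apart; adding the median gives 70.2 kcal/mol and leaves 2.8 kcal/mol: outside the allowance; for this one step adding the median widens the miss. This step belongs to the 178 steps counted.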